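The reactant `N[O:8][CH2:2][NH:1][CH:6]=O` is a short chain. O8 bears an amino group on one side and the methylene carbon C2 on the other. C2 is bonded to N1, which carries one hydrogen and the formyl carbon C6 with its carbonyl oxygen. The products are `[NH:1]=[CH2:2]` and `N[O:8][CH:6]=O`.

Which bonds must change? C6-O8 forms, while N1-C6 breaks and C2-O8 breaks. C2-N1 rises to a double bond. The reacting atoms O8, C2, N1 and C6 close a ring of four atoms at the transition state.

What would one expect from these structures alone? The forecaster reasoned that the amino group makes O8 a good nucleophile and that C6 is an electrophilic carbonyl carbon. The path should therefore open with O8 attaching itself to C6. The forecaster thought that only then would N1 push its lone pair toward C2 and expel O8 from it. Addition and fragmentation were pictured by the forecaster as separate events across one saddle, so it expected two stages. The saddle should lie about midway along the changes. The forecaster judged such a four-centre transfer to be costly and guessed its barrier on that ground.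

Two conventions are needed for following the path. On the energies, unless something else is named, an energy here is an electronic energy at B3LYP-D3(BJ)/def2-SVP in the gas phase, and a barrier is counted from the minimum at the reactant end of the path. On the bonds, bond orders are Wiberg bond orders in the IAO basis.

Where do the three bonds around O8 and C6 stand a quarter of the way through? In the calculation, at 25% of the stretch of the path in which the bonds change the electronic energy at B3LYP-D3(BJ)/def2-SVP in the gas phase is 48.5 kcal/mol above the minimum at the reactant end of the path, with C6-O8 at 2.11 Å (bond order 0.20), N1-C6 at 1.45 Å (0.97), C2-O8 at 1.86 Å (0.65).

The next thing to look for is the top of the profile. For its place on the path, the blind forecast that the transition state would be central holds: judged by how far the bond changes have come, the transition state is central.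

How high is that top? The computed profile has a 59.2 kcal/mol barrier in electronic energy above the minimum at the reactant end of the path at B3LYP-D3(BJ)/def2-SVP in the gas phase. A single-point energy on the same geometries yields a 65.5 kcal/mol barrier in electronic energy above the minimum at the reactant end of the path at ωB97M-V/def2-TZVP//B3LYP-D3(BJ)/def2-SVP in the gas phase. Set against this height, the blind forecast of 38.0 kcal/mol for the barrier in electronic energy above the minimum at the reactant end of the path at B3LYP-D3(BJ)/def2-SVP in the gas phase came out 21.2 kcal/mol too low.

Which of the two bonds at O8 moves ahead of the other? The blind forecast that C6-O8 would change before C2-O8 along the path does not hold: along the path C2-O8 changes before C6-O8.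

Do the changes fall into separate phases? As to the course of the path, the forecast that the path would run in two stages does not hold: along the path the bonds change in one stage.

What remains is the product end, where the two fragments and the distances between them are worth a look. There, at 99% of the stretch of the path in which the bonds change the electronic energy at B3LYP-D3(BJ)/def2-SVP in the gas phase is 30.0 kcal/mol above the minimum at the reactant end of the path, with C6-O8 at 1.37 Å (bond order 1.04), N1-C6 at 2.22 Å (0.13), C2-O8 at 2.85 Å (0.01).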